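Student: When someone quotes the barrier of this allylboration, which number do they mean?

Tutor: Start from the structures. In `CO[B:2](OC)[CH2:7][CH:6]=[CH2:4]` the boron B2 carries two methoxy groups and the methylene carbon C7, which is joined to C6, and C6 is double-bonded to the terminal methylene C4. In `C[CH:9]=[O:1]` the carbonyl carbon C9 bears a methyl group, a hydrogen and the oxygen O1. On the way to `CO[B:2](OC)[O:1][C@H:9](C)[CH2:4][CH:6]=[CH2:7]` the bond C4-C9 forms, B2-O1 forms and C7-B2 breaks. C6-C7 rises to a double bond, while C4-C6 drops to a single bond, and so does O1-C9. The six reacting atoms make up a ring at the transition state, in a chair shape.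

The forecaster reasoned that lone pairs on the methoxy oxygens would feed the empty orbital on boron. It reasoned that this should weaken the grip of boron on the carbonyl oxygen and push the barrier up. The forecaster judged that the small aldehyde would cost little in the chair. For the reaction energy the forecaster argued that trading a boron-carbon bond and a carbonyl pi bond for a boron-oxygen bond and a carbon-carbon single bond should release energy. It thought that some lost donation to boron in the product would temper this, but that premise is mistaken: boron keeps both methoxy donors and gains another oxygen donor, O1.

Now a convention is needed: the level is ωB97M-V/def2-TZVP//B3LYP-D3(BJ)/def2-SVP in the gas phase and the energies are given in electronic energy, unless something else is named; a barrier is counted from the separated molecules. For this saddle point the calculation gives a barrier of 4.8 kcal/mol in electronic energy above the separated molecules at ωB97M-V/def2-TZVP//B3LYP-D3(BJ)/def2-SVP in the gas phase. On the height of the climb, the blind forecast of 15.0 kcal/mol for the barrier in electronic energy above the separated molecules at ωB97M-V/def2-TZVP//B3LYP-D3(BJ)/def2-SVP in the gas phase came out 10.2 kcal/mol too high. For the whole step the calculation gives a reaction energy of -44.0 kcal/mol in electronic energy between the separate, relaxed molecules of the two sides at ωB97M-V/def2-TZVP//B3LYP-D3(BJ)/def2-SVP in the gas phase, and the blind forecast of -25.0 kcal/mol for the reaction energy in electronic energy between the separate, relaxed molecules of the two sides at ωB97M-V/def2-TZVP//B3LYP-D3(BJ)/def2-SVP in the gas phase came out 19.0 kcal/mol too high.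

Keep the geometry and change only the level, and the same saddle point gives a barrier in electronic energy above the separated molecules in the gas phase of -0.3 kcal/mol at B3LYP-D3(BJ)/def2-SVP, -0.7 kcal/mol at ωB97M-V/def2-SVP, 8.0 kcal/mol at ωB97X-D/def2-TZVP and 4.8 kcal/mol at ωB97M-V/def2-TZVP. Against the geometry's own level, going from B3LYP-D3(BJ)/def2-SVP to ωB97M-V/def2-SVP//B3LYP-D3(BJ)/def2-SVP, in electronic energy in the gas phase, moves the barrier by 0.4 kcal/mol, which counts as about the same. In the other case, going from B3LYP-D3(BJ)/def2-SVP to ωB97X-D/def2-TZVP//B3LYP-D3(BJ)/def2-SVP, in electronic energy in the gas phase, raises the barrier by 8.3 kcal/mol.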